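`Fc1ccccc1[C:10]([CH:2]=[C:3]=[O:9])=[O:7].C1C[C:1](=[O:8])C1>>Fc1ccccc1[C:10]1=[CH:2][C:3](=[O:9])[O:8][C:1]2(CCC2)[O:7]1`

`O=[N+]([O-])c1cccc([C:10]([CH:2]=[C:3]=[O:9])=[O:7])c1.C1C[C:1](=[O:8])C1>>O=[N+]([O-])c1cccc([C:10]2=[CH:2][C:3](=[O:9])[O:8][C:1]3(CCC3)[O:7]2)c1`

Read from left to right, both reactions drawn here are of one class: each is a [4+2] cycloaddition of an alpha-oxoketene with a carbonyl compound to a 1,3-dioxin-4-one.

The single change between the two structures: the aryl group on C10. Counting from the ring carbon bonded to C10, the 2-fluorophenyl member has fluorine on the neighbouring ring carbon, and the 3-nitrophenyl member has a nitro group on the ring carbon one beyond the neighbour.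

Everything else in the drawings is shared, so one description will do for both. In each alpha-oxoketene, C3 is the central ketene carbon, double-bonded to O9 and to C2. C2 carries one hydrogen and is joined to the ketone carbon C10, which is double-bonded to O7. The other molecule is cyclobutanone in both reactions: a four-membered carbon ring whose carbonyl carbon C1 is double-bonded to O8.

Two bonds form: O7-C1 and C3-O8. No bond breaks. C10-C2 rises to a double bond, while O7-C10, C2-C3 and C1-O8 each drop to a single bond.

Note the position: C10 forms no new bond itself, but it is bonded to O7, one end of the forming O7-C1 bond, and to C2. The fluorine and the nitro group stand out on the aryl ring, beyond C10.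

Each product has a six-membered ring of C10, C2, C3, O8, C1 and O7. C1 is a spiro carbon shared with the four-membered ring, C3 carries O9 as a carbonyl oxygen, and the aryl group stays on C10.

Which barrier is the lower is said only for gaps over 1.0 kcal/mol; the energies at both levels rest on the geometries optimised at B3LYP-D3(BJ)/def2-SVP; the zero of both barriers is the separated molecules; electronic energy and the gas phase hold for every barrier here.

At M06-2X/def2-TZVP the calculation gives 4.9 kcal/mol for the 2-fluorophenyl member and 3.3 kcal/mol for the 3-nitrophenyl member; the 3-nitrophenyl member's is the lower by 1.6 kcal/mol.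

For the 2-fluorophenyl member the barrier at ωB97M-V/def2-TZVP is 3.8 kcal/mol, for the 3-nitrophenyl member it is 2.4 kcal/mol; the gap is 1.4 kcal/mol, and the lower barrier is the 3-nitrophenyl member's.

From M06-2X/def2-TZVP to ωB97M-V/def2-TZVP the 2-fluorophenyl member's barrier moves by -1.1 kcal/mol and the 3-nitrophenyl member's by -0.9 kcal/mol; taken as the 3-nitrophenyl member's barrier less the 2-fluorophenyl member's, the gap is -1.6 kcal/mol at M06-2X/def2-TZVP and -1.4 kcal/mol at ωB97M-V/def2-TZVP, a move of 0.2 kcal/mol.

Over 628 counted pairs, made of 377 reactions of this class, a gap moves by 0.3 kcal/mol in the median where a barrier moves by 1.3 kcal/mol (sizes alone), and by 0.6 kcal/mol or less in eight pairs of ten; among the 302 pairs with a called gap at M06-2X/def2-TZVP the order is the same at ωB97M-V/def2-TZVP for 245, the other way round for none and too close to call for 57; the count holds this pair too.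

If a further pair of this class is in question, what the gap is at M06-2X/def2-TZVP serves as the estimate at ωB97M-V/def2-TZVP, and 0.6 kcal/mol is what eight of ten keep within; against a gap's 0.3 kcal/mol, a barrier's own median move is 1.3 kcal/mol: twice as much or more; how true either level is lies outside these numbers.

With 0.2 kcal/mol, the move of this pair's gap lies within the 0.6 kcal/mol that eight of ten keep; the pair's order holds: the 3-nitrophenyl member has the lower barrier at M06-2X/def2-TZVP and at ωB97M-V/def2-TZVP.

How often such an estimate holds was counted on some computed cases of the class; for further cases it may hold less often.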